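Question: for the reaction `C[C:1](C)=[O+:6][O-:3].N[CH:9]=O>>C[CH:1](C)[O:6][O:3][C:9](N)=O`, describe how the bonds change along the computed path, locate the transition state and state the barrier.

Answer. Begin at the reactant end, where every bond is still as drawn. One partner is `C[C:1](C)=[O+:6][O-:3]`. In it C1 carries two methyl groups and is doubly bonded to O6, which bears the formal positive charge; O6 is in turn joined to the terminal O3, which bears the formal negative charge. The other partner is `N[CH:9]=O`. Its carbon C9 holds an amino group, a doubly bonded oxygen and the hydrogen H9. The product is `C[CH:1](C)[O:6][O:3][C:9](N)=O`, a chain in which C1, O6, O3 and C9 are linked one to the next.

Reading the two sides against each other identifies the changes. C9-O3 is a new bond. C1-H9 is a new bond as well. C9-H9 breaks. C1-O6 drops to a single bond. The hydrogen H9 thus leaves C9 and ends on C1, while the oxygen O3 takes the place that H9 held on C9, and both formal charges are gone in the product.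

Three things are open. Does the path run through one stage or through several? Where on it does the transition state lie, and how do the two bonds to H9 stand there? How high is the barrier?

Two conventions are needed for what comes next: the bond orders are of Wiberg's kind, in the IAO basis, and energies are given in electronic energy at B3LYP-D3(BJ)/def2-SVP in the gas phase, unless something else is named, and a barrier is counted from the complex of the two partners.

On the shape of the path, the path has a single stage.

The place to look now is the triangle of H9, C9 and C1, along with the distance from O3 to C9. In the calculation, 25% into the stretch of the path in which the bonds change, the electronic energy at B3LYP-D3(BJ)/def2-SVP in the gas phase stands at 24.6 kcal/mol above the complex of the two partners; C9-O3 is 2.18 Å long (bond order 0.16), C1-H9 is 1.71 Å long (0.14), C9-H9 is 1.14 Å long (0.77).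

Next on the way is the saddle point itself. The computed profile shows that the transition state lies at 40% of the stretch of the path in which the bonds change, and judged by how far the bond changes have come, the transition state is early. What of the hydrogen that passes from one carbon to the other? For its two bonds, C9-H9 and C1-H9 are about equally far along at the transition state.

How does each of the three bonds proceed through its own change? For the bond that is given up, C9-H9 reaches half of its change at 43% of the stretch of the path in which the bonds change. For the bond that receives the hydrogen, C1-H9 reaches half of its change at 44% of that stretch. For the link between the carbon and the oxygen, C9-O3 reaches half of its change at 52% of that stretch.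

Beyond the saddle point, the same three distances are the ones to look at again, now on the product side, with the energy beside them. There, 75% into the stretch of the path in which the bonds change, the electronic energy at B3LYP-D3(BJ)/def2-SVP in the gas phase stands at 0.3 kcal/mol below the complex of the two partners; C9-O3 is 1.73 Å long (bond order 0.69), C1-H9 is 1.11 Å long (0.87), C9-H9 is 1.92 Å long (0.05).

The height of the climb remains. The geometry's own level yields a 28.3 kcal/mol barrier in electronic energy above the complex of the two partners at B3LYP-D3(BJ)/def2-SVP in the gas phase. A second evaluation on the same structures comes to a 31.8 kcal/mol barrier in electronic energy above the complex of the two partners at ωB97M-V/def2-TZVP//B3LYP-D3(BJ)/def2-SVP in the gas phase.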